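How far along its path does the saddle point of this step lie, and how does that stand among the steps of its class?

Take the groups at the reacting atoms as they stand in the drawn reaction, `C/[N:3]=[N+:8](\C)[N-:9]c1cccc(Cl)c1.Cl[C:5]#[CH:1]>>C[N:3]1[N:8](C)[N:9](c2cccc(Cl)c2)[C:5](Cl)=[CH:1]1`. The azimine is a chain of three nitrogen atoms: N3, N8 and N9. N3, at one end of the chain, carries a methyl group and is joined to N8 by a double bond. N8, in the middle, carries a second methyl group and the formal positive charge. N9, at the other end, carries the formal negative charge and a phenyl ring, and that ring has a chlorine atom at a meta position. The other partner is a two-carbon alkyne: C5 carries a chlorine atom, C1 carries a hydrogen atom, and a triple bond joins them.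

The step drawn here, read from left to right, is a 1,3-dipolar cycloaddition of an azimine to an alkyne.

Now follow the atoms across the arrow. Two bonds form. N3-C1 joins the end of the chain with the methyl group to the alkyne carbon with the hydrogen atom. N9-C5 joins the end of the chain with the aryl group to the alkyne carbon with the chlorine atom. No bond breaks, and every atom of both partners stands in the product. N3-N8 drops to a single bond. C1-C5, a triple bond on the left, is a double bond on the right. The product is a five-membered ring of three nitrogen atoms in a row and two carbon atoms, and as drawn it has no formal charges. Each atom of that ring still bears its group: a methyl group on N3, a methyl group on N8, the chlorophenyl ring on N9, the chlorine atom on C5 and the hydrogen atom on C1. The aryl group on N9 thus stands next to the chlorine atom on C5, and the methyl group on N3 stands next to the hydrogen atom on C1. At the saddle point the reacting atoms form a ring of five atoms. The question is how far the two new bonds have come at that point of the path.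

A bond's progress is the share made of its change in Wiberg bond order from end to end of the path; the energies, electronic, in the gas phase, at B3LYP-D3(BJ)/def2-SVP, count from the complex of the two partners. 16.9 kcal/mol up to the saddle point, -55.3 kcal/mol from end to end of the path. The saddle point in numbers: N3-C1 2.08 Å (bond order 0.36) and N9-C5 2.24 Å (bond order 0.28). The 158 steps of its class, computed alike, have a median of 30% for how far the two forming bonds have come at the saddle point, and eight of ten lie between 28% and 32%; here it is 29% on the mean: this step lies at the lower edge of that span, within a point of its end. Halved at the median of their reaction energies, -51.5 kcal/mol, these steps show a median of 29% at the saddle points of the more downhill half and of 30% in the other half: within a point of each other: in this class the two halves do not part; this step is of the more downhill half. Beside two other classes computed alike, from the most downhill on, each with its median reaction energy and the median of how far the bonds have come at its saddle points: this step's class, 158 steps: -51.5 kcal/mol, 30%; a [2+2] cycloaddition of a ketene with an alkene to a cyclobutanone, 53 steps: -28.4 kcal/mol, 41%; an electrocyclic ring opening of a cyclobutene, 210 steps: -9.5 kcal/mol, 45%. A next step of this step's class has 2 points to allow for around the class's median: eight of ten or more of its steps keep within that.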